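Three bonds between labelled atoms are at stake in `C[C:5](C[C:7](=O)[OH:2])=[C:9](O)O>>C[C:5]1([C:9](O)(O)[OH:2])C[C:7]1=O`: C7-C5 and C9-O2 have to be made, and C7-O2 has to be broken. The steps of one class all share one pattern of changing bonds between the same elements; in this step a carbon-carbon bond forms, a carbon-oxygen bond forms, a carbon-oxygen bond breaks and a carbon-carbon double bond becomes a single bond; the members are steps that start from one molecule, taken from a public data set and computed anew. The class takes in which changing bonds share an atom and leaves out all else in a structure; in size the members go up to 10 non-hydrogen atoms. The reactant is one open-chain molecule with a carboxylic acid group at one end of its chain and a carbon-carbon double bond at the other. C7 is the acid carbon: it carries the carbonyl oxygen and the hydroxyl oxygen O2, and a methylene group links it to C5. C5 bears a methyl group beside that methylene and is doubly bonded to C9, which carries two hydroxyl groups. Between O2 and C9 the chain runs through C7, the methylene carbon and C5. O2 keeps its hydrogen as it passes from C7 to C9, and the C9-C5 bond drops to a single bond in the same step. The product is a cyclopropanone: the new C7-C5 bond closes a three-membered ring of C5, C7 and the methylene carbon. In this ring C7 bears the carbonyl oxygen, C5 bears the methyl group and C9, and C9 now bears three hydroxyl groups. Gas phase, electronic energies, barriers from the minimum at the reactant end of the path; the geometries come from B3LYP-D3(BJ)/def2-SVP. -1.2 kcal/mol: by so much this step's barrier moves from B3LYP-D3(BJ)/def2-SVP, 74.6 kcal/mol, to ωB97M-V/def2-TZVP, 73.4 kcal/mol. Eight of ten of the 125 steps of its class computed alike show a move between -1.9 kcal/mol and +3.1 kcal/mol, with a median of +0.1 kcal/mol: this step lies inside that span. The class's median move is small, +0.1 kcal/mol, so it is the allowance that counts; for a next step of this class computed alike, add the class's median to its barrier at B3LYP-D3(BJ)/def2-SVP and allow 3.0 kcal/mol either way for the barrier at ωB97M-V/def2-TZVP: of the steps counted, eight of ten or more bear that out. Taken as it is, this step's barrier at B3LYP-D3(BJ)/def2-SVP misses the one at ωB97M-V/def2-TZVP by 1.2 kcal/mol; adding the median gives 74.7 kcal/mol and leaves 1.3 kcal/mol: within the allowance; for this one step adding the median widens the miss. This step is one of the 125 steps counted.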